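The trimethylsilyl member: `C[Si](C)(C)/[C:5](=[CH:1]/[CH:3]=[N:7]/C)[CH3:6]>>C[Si](C)(C)[C:5](/[CH:1]=[CH:3]\[NH:7]C)=[CH2:6]`

The 3-nitrophenyl member: `C/[N:7]=[CH:3]/[CH:1]=[C:5](/c1cccc([N+](=O)[O-])c1)[CH3:6]>>C[NH:7]/[CH:3]=[CH:1]\[C:5](c1cccc([N+](=O)[O-])c1)=[CH2:6]`

Each of the two reactions drawn here, read from left to right, is a [1,5] sigmatropic shift of hydrogen from a methyl group, cis to the imine carbon and facing the lone pair of nitrogen, to the nitrogen of a 1-azadiene, giving a dienamine.

The one difference between the two structures is the group on C5. In the trimethylsilyl member this is a silicon atom bonded to C5 and bearing three methyl groups; in the 3-nitrophenyl member it is a benzene ring, bonded to C5 through a ring carbon and carrying a nitro group meta to that carbon. All else in the two reactants is drawn alike. N7 bears a methyl group and is double-bonded to C3, C3 is joined to C1, and C1 is double-bonded to C5. C5 also bears the methyl carbon C6, which holds H6. In both reactions H6-N7 forms and H6-C6 breaks. Along the chain, C6-C5 rises to a double bond, C5-C1 drops to a single bond, C1-C3 rises to a double bond and C3-N7 drops to a single bond. C5 is next to C6, the atom that gives up H6. C5 itself forms no bond to H6, and its bond to the changed group is drawn alike on both sides. Each product ends in a methylene group at C6 and, at the other end of the chain, in N7 bearing the former H6, its methyl group and C3.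

Which barrier is the lower is said only for gaps over 1.0 kcal/mol; for either member a barrier is the height above the reactant at its lowest located minimum; all barriers here are electronic energies from one level, B3LYP-D3(BJ)/def2-SVP; the energies in both media rest on the geometries optimised in the gas phase.

In the gas phase one finds a barrier of 25.7 kcal/mol for the trimethylsilyl member and of 24.2 kcal/mol for the 3-nitrophenyl member, a gap of 1.5 kcal/mol with the 3-nitrophenyl member as the lower.

In a conductor-like polarizable continuum model of toluene the calculation gives 25.7 kcal/mol for the trimethylsilyl member and 24.4 kcal/mol for the 3-nitrophenyl member; between the two lies a gap of 1.3 kcal/mol, the 3-nitrophenyl member being the lower.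

Between the gas phase and the conductor-like model of toluene the two barriers move by 0.0 kcal/mol (the trimethylsilyl member) and +0.2 kcal/mol (the 3-nitrophenyl member); with its sign, as the 3-nitrophenyl member's barrier less the trimethylsilyl member's, the gap reads -1.5 kcal/mol and then -1.3 kcal/mol: a move of 0.2 kcal/mol.

Taking the counted pairs of the class together, 163 pairs of 135 reactions, 0.2 kcal/mol is the median size of a barrier's move and 0.2 kcal/mol that of a gap's; eight of ten gaps move by 0.6 kcal/mol or less; 91 of the pairs have a gap that is called in the gas phase: in the conductor-like model of toluene the order is kept in 86 of these, turned round in none and too close to call in 5; this pair is one of those counted.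

When a further pair of the class is taken up, take the gap in the gas phase as the estimate of the gap in the conductor-like model of toluene, usually to within 0.6 kcal/mol; a single barrier moves no further here than a gap: 0.2 kcal/mol in the median against 0.2 kcal/mol; these numbers leave aside how near the continuum model comes to the truth.

This pair's own move of the gap, 0.2 kcal/mol, lies within the 0.6 kcal/mol that covers eight cases of ten; the 3-nitrophenyl member has the lower barrier in the gas phase and in the conductor-like model of toluene alike: the order holds.

How often such an estimate holds was counted on some computed cases of the class; for further cases it may hold less often.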